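Which atoms react in this step, what sits on them, and which bonds change?

Let us take it patiently, reading the groups off the drawing, with labels on the reacting atoms: `C[C:5]#[N+:4][O-:3].COC(=O)[C:9](Br)=[CH2:7]>>COC(=O)[C@@:9]1(Br)[O:3][N:4]=[C:5](C)[CH2:7]1`.

As drawn, from left to right, this step is a 1,3-dipolar cycloaddition of a nitrile oxide to an alkene.

In the nitrile oxide `C[C:5]#[N+:4][O-:3]`, a methyl group sits on C5, and a triple bond joins C5 to N4. N4 carries a positive formal charge, and O3, bonded to it, carries a negative one. In the alkene `COC(=O)[C:9](Br)=[CH2:7]`, C9 bears a bromine atom and a methyl ester group, and C7 is a methylene end with two hydrogens. Two bonds form: C5-C7 and O3-C9. C5-N4 drops to a double bond, and C7-C9 drops to a single bond. The product `COC(=O)[C@@:9]1(Br)[O:3][N:4]=[C:5](C)[CH2:7]1` has a five-membered ring made of O3, N4, C5, C7 and C9, and its atoms carry no formal charges. C7 is now a methylene group between C5 and C9, and C9 is a stereocentre, drawn as one configuration.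

The geometries are those optimised in the gas phase, and a solvent model enters by single-point energies on them; every barrier is taken from the separated molecules; one level serves throughout, B3LYP-D3(BJ)/def2-SVP, and the energies are electronic.

For this step a barrier of 6.0 kcal/mol in the gas phase stands beside one of 6.7 kcal/mol in a conductor-like polarizable continuum model of acetonitrile, a shift of +0.7 kcal/mol with the change of medium.

Looking at all 1,540 counted steps of this class, the median of the shifts is +1.6 kcal/mol, and +0.8 kcal/mol to +3.0 kcal/mol is the span of eight in ten; this step, itself counted, lies below that span.

When a further step of the class is taken up, the barrier in the gas phase plus 1.6 kcal/mol serves as the estimate of the one in the conductor-like model of acetonitrile; that estimate has a margin of 1.4 kcal/mol, the farthest that the span runs from its median; the margin tells how well the one medium's barrier can stand in for the other's, nothing on the continuum model's accuracy; at 1.4 kcal/mol the margin is over half of the median's 1.6 kcal/mol: the rule says which way the barrier shifts rather than how far.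

On the present step 6.0 kcal/mol plus 1.6 kcal/mol comes out at 7.6 kcal/mol; computed in the conductor-like model of acetonitrile, the barrier is 6.7 kcal/mol, so that 0.9 kcal/mol lies between the two, inside the margin; without the 1.6 kcal/mol of the rule the gap is 0.7 kcal/mol, the smaller of the two: here the 1.6 kcal/mol takes the estimate further off; a step past the span's end nearer the median may still be inside the margin, which goes by the longer side.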